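Let us start with the bonds, and you can keep a pencil on the labels as we go. In `C/[C:9]([C:4](=[O:7])[NH:1]N)=[CH:3]/O` the nitrogen N1 is bonded to the carbonyl carbon C4, and C4 is bonded to C9, which carries a methyl group and a double bond to C3. C3 in turn holds a hydroxyl group. In the product `C[C:9](=[C:4]=[O:7])[C@H:3](O)[NH:1]N` the nitrogen sits on C3. What has to happen, then? N1-C3 forms and N1-C4 breaks. C9-C3 drops to a single bond, and C4-C9 rises to a double bond. The nitrogen keeps its hydrogen and its second nitrogen throughout; it simply moves from one carbon to another, two atoms along the chain.

Which atoms take part at the saddle point? Count them: N1, C4, C9, C3. At the transition state these reacting atoms form a ring of four atoms. C3 ends with four different partners and becomes a stereocentre, while C4 is left with two double bonds, one to C9 and one to O7.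

Now you need an energy, and an energy needs a convention. Here energies are given in electronic energy at B3LYP-D3(BJ)/def2-SVP in the gas phase, unless something else is named, and a barrier is counted from the minimum at the reactant end of the path. The saddle point and the minima on both sides of it were optimised at that level, and every other level named below is a single point on those geometries.

Three things are open. How high is the climb to the four-membered ring? What does the step cost from one minimum to the other? And how much does the barrier move when the level changes?

Take the barriers one level after another. The calculation gives a barrier of 53.1 kcal/mol in electronic energy above the minimum at the reactant end of the path at B3LYP-D3(BJ)/def2-SVP in the gas phase. Next to it stands a barrier of 53.1 kcal/mol in electronic energy above the minimum at the reactant end of the path at B3LYP/def2-SVP//B3LYP-D3(BJ)/def2-SVP in the gas phase. Going on to the next level, the calculation gives a barrier of 55.8 kcal/mol in electronic energy above the minimum at the reactant end of the path at M06-2X/def2-TZVP//B3LYP-D3(BJ)/def2-SVP in the gas phase. The fourth entry is a barrier of 53.8 kcal/mol in electronic energy above the minimum at the reactant end of the path at ωB97M-V/def2-TZVP//B3LYP-D3(BJ)/def2-SVP in the gas phase.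

What about the two ends of the path? The calculation gives a 24.1 kcal/mol reaction energy in electronic energy between the minima at the two ends of the path at B3LYP-D3(BJ)/def2-SVP in the gas phase. Beside it comes a 23.7 kcal/mol reaction energy in electronic energy between the minima at the two ends of the path at B3LYP/def2-SVP//B3LYP-D3(BJ)/def2-SVP in the gas phase. The third level yields a 20.3 kcal/mol reaction energy in electronic energy between the minima at the two ends of the path at M06-2X/def2-TZVP//B3LYP-D3(BJ)/def2-SVP in the gas phase, and the fourth yields a 19.9 kcal/mol reaction energy in electronic energy between the minima at the two ends of the path at ωB97M-V/def2-TZVP//B3LYP-D3(BJ)/def2-SVP in the gas phase.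

Now the shifts of the barrier, in the same order of levels. According to the calculation, in electronic energy in the gas phase, the change from B3LYP-D3(BJ)/def2-SVP to B3LYP/def2-SVP//B3LYP-D3(BJ)/def2-SVP moves the barrier, counted from the minimum at the reactant end of the path, by 0.0 kcal/mol, which counts as about the same. For the next level, in electronic energy in the gas phase, the change from B3LYP-D3(BJ)/def2-SVP to M06-2X/def2-TZVP//B3LYP-D3(BJ)/def2-SVP raises the barrier, counted from the minimum at the reactant end of the path, by 2.7 kcal/mol. And for the remaining one, in electronic energy in the gas phase, the change from B3LYP-D3(BJ)/def2-SVP to ωB97M-V/def2-TZVP//B3LYP-D3(BJ)/def2-SVP moves the barrier, counted from the minimum at the reactant end of the path, by 0.7 kcal/mol, which counts as about the same.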